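In `C=[C:8]=[O:9].CO[CH:2]=[C:6]=O>>C=[C:8]1[O:9][C:6](=O)[C@@H:2]1OC` two bonds have to be made, C2-C8 and C6-O9, and C2-C6 and C8-O9 each drops to a single bond. The step drawn here, read from left to right, is a [2+2] cycloaddition of two ketenes to a 4-alkylidene beta-lactone (the diketene type). The unsubstituted partner, `C=[C:8]=[O:9]`, is ketene itself: a methylene end carrying two hydrogens, then C8, then O9, with C8 doubly bonded to both of its neighbours. The other partner, `CO[CH:2]=[C:6]=O`, is methoxyketene. Its C2 carries one hydrogen and a methoxy group, joined through the methoxy oxygen, and its C6 is doubly bonded to C2 and to an oxygen of its own. That oxygen carries no label, and it remains a carbonyl oxygen through the step. Each molecule gives up one of its two cumulated double bonds. Ketene gives up C8-O9 and keeps the double bond from C8 to its methylene end. Methoxyketene gives up C2-C6 and keeps its carbonyl. The pairing of the atoms is crosswise: C2, the substituted end of methoxyketene, bonds to C8, the central carbon of ketene, while C6, the central carbon of methoxyketene, bonds to O9, the oxygen of ketene. The product, `C=[C:8]1[O:9][C:6](=O)[C@@H:2]1OC`, has a new four-membered ring of C2, C6, O9 and C8. In that ring C6 is the carbonyl carbon of a lactone, C8 bears the exocyclic methylene, and C2 bears the hydrogen and the methoxy group and is now a stereocentre. Both barriers are electronic energies in the gas phase, counted from the separated molecules, on geometries from B3LYP-D3(BJ)/def2-SVP. This step's barrier reads 13.1 kcal/mol at B3LYP-D3(BJ)/def2-SVP and 15.9 kcal/mol at ωB97M-V/def2-TZVP, a move by +2.8 kcal/mol. Of its class 266 steps are computed alike: for them that move has a median of +2.4 kcal/mol, and eight of ten lie between +0.7 kcal/mol and +3.4 kcal/mol: this step lies inside that span. A next step of this class computed alike: its barrier at B3LYP-D3(BJ)/def2-SVP plus the class's median, give or take 1.7 kcal/mol, is what to expect at ωB97M-V/def2-TZVP: it held in eight of ten or more of these steps. Held against this step: the sum, 15.5 kcal/mol, lies 0.4 kcal/mol from the barrier at ωB97M-V/def2-TZVP, 15.9 kcal/mol: inside the allowance.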